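The ethoxy member: `CCO[C:1]1=[CH:8][C@@H:3]2O[C@H:5]1[CH:7]=[CH:4]2>>CCO[C:1]#[CH:8].o1[cH:3][cH:4][cH:7][cH:5]1`. The fluoro member: `F[C:1]1=[CH:8][C@H:3]2O[C@@H:5]1[CH:7]=[CH:4]2>>F[C:1]#[CH:8].o1[cH:3][cH:4][cH:7][cH:5]1`. The pair shown is made of two reactions of a single class: from left to right as drawn, a retro-Diels-Alder loss of an alkyne from a 7-oxanorbornadiene to a furan each time.

The single change between the two is the group on C1: an ethoxy group, bound through its oxygen, in the ethoxy member, and a fluorine atom in the fluoro member. On the left-hand side of each reaction stands one bridged molecule: a six-membered carbon ring, C1, C8, C3, C4, C7, C5, with an oxygen bridging C3 and C5, and with double bonds at C1-C8 and C4-C7. On the right-hand side stand two molecules: an alkyne made of C1 and C8, and furan, whose five-membered ring holds the oxygen with C3, C4, C7 and C5. The bond changes apply to both members. C3-C8 and C5-C1 break. C1-C8 is a triple bond on the right-hand side. C3-C4 and C7-C5 each rise to a double bond, and C4-C7 drops to a single bond. On the left-hand side the group sits directly on C1, one end of the C5-C1 bond and of the C1-C8 double bond. On the right-hand side the furan carries only hydrogens on its carbons, and the group sits on C1 of the alkyne, at one end of the triple bond.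

One definition serves both members: right-hand side less left-hand side, taken between the separate, relaxed molecules of the two sides; reactants and products keep the structures optimised at B3LYP-D3(BJ)/def2-SVP, where their harmonic frequencies are computed as well; which member has the lower, that is the more negative, reaction energy is said only for differences above 1.0 kcal/mol; neither the level nor the medium changes: each number is a reaction energy at B3LYP-D3(BJ)/def2-SVP in the gas phase; each free energy is that of ideal gases at 1 atm and 298.15 K; one molecule ends as two in both reactions: translation and rotation are gained at the cost of vibration, a gain of entropy that the free energy counts and the electronic energy does not. In electronic energy, 20.2 kcal/mol is computed as the reaction energy of the ethoxy member, 23.4 kcal/mol as that of the fluoro member, so that the ethoxy member lies 3.2 kcal/mol lower. In free energy the reaction energy of the ethoxy member is 3.6 kcal/mol and that of the fluoro member 8.7 kcal/mol: the ethoxy member is lower in reaction energy by 5.1 kcal/mol. On paper, the fluoro member's reaction forwards and the ethoxy member's backwards add up to an exchange, whose energy is the fluoro member's reaction energy less the ethoxy member's. On going from electronic energy to free energy the reaction energy of the ethoxy member shifts by -16.6 kcal/mol, the one of the fluoro member by -14.7 kcal/mol; that takes the difference from +3.2 kcal/mol to +5.1 kcal/mol: a change of 1.9 kcal/mol. From 157 reactions of this class 202 pairs were formed and counted: the median sizes are 15.3 kcal/mol for the shift of a reaction energy and 0.3 kcal/mol for the change of a difference; in eight pairs out of ten the change stays at 1.3 kcal/mol or less; a lower member can be named in electronic energy in 108 pairs: in free energy the same member is lower in 94, the other in none, and the call is too close in 14; that count includes this pair. Looking ahead to the next pair of this class, take the difference in free energy to be its value in electronic energy: within 1.3 kcal/mol of that value eight times out of ten; in 94 of the 108 ranked pairs the lower member stays the same; for a single reaction energy the median shift is 15.3 kcal/mol, two times the difference's 0.3 kcal/mol or more; the accuracy of the harmonic treatment is not what these counts test. For this pair the rule is off by 1.9 kcal/mol, a miss outside the 1.3 kcal/mol that covers eight pairs in ten; the ethoxy member stays the lower member, in electronic energy and in free energy.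

How often such an estimate holds was counted on some computed cases of the class; for further cases it may hold less often.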